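`C1CC1[CH2:7][OH:9].C1CC1[N:4]=[CH2:2]`

A cyclopropyl group sits on C7 of the alcohol, next to the hydroxyl oxygen O9, and another sits on N4 of the imine, whose double-bond partner is the methylene carbon C2: `C1CC1[CH2:7][OH:9].C1CC1[N:4]=[CH2:2]>>C1CC1[CH:7]=[O:9].C1CC1[NH:4][CH3:2]`.

The step drawn here, read from left to right, is an uncatalysed transfer of two hydrogens from an alcohol to an imine.

What are the two molecules on the left? The alcohol `[OH:9][CH2:7]C1CC1` is cyclopropylmethanol. Its C7 carries the cyclopropyl group, O9 and two hydrogens, one of them the named H7, and O9 carries H9. The imine `[CH2:2]=[N:4]C1CC1` has N4 bonded to the cyclopropyl group and doubly bonded to C2, and C2 carries two hydrogens.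

What are the two molecules on the right? The aldehyde `[O:9]=[CH:7]C1CC1` is cyclopropanecarbaldehyde, with one hydrogen on C7 and none on O9. The amine `[CH3:2][NH:4]C1CC1` has the cyclopropyl group, H9 and C2 on N4, and C2 is a methyl carbon that includes H7.

Which bonds are new, and which are gone? H7 passes from C7 to C2: H7-C7 breaks and H7-C2 forms. H9 passes from O9 to N4: O9-H9 breaks and H9-N4 forms. C7-O9 rises to a double bond, and C2-N4 drops to a single bond.

By reaction energy is meant the difference between the separate, relaxed molecules of the two sides; the two levels differ in how the energy is computed, not in the structures: the geometries are those of B3LYP-D3(BJ)/def2-SVP; electronic energies in the gas phase are used throughout.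

From B3LYP-D3(BJ)/def2-SVP to ωB97M-V/def2-TZVP this step's reaction energy goes from -11.4 kcal/mol to -9.7 kcal/mol: a shift of +1.7 kcal/mol.

Over 168 counted steps of this class, the shift has a median of +1.7 kcal/mol, eight of ten from +0.2 kcal/mol to +2.8 kcal/mol; this step is among those counted and lies inside that span.

With a further step of this class in hand, add 1.7 kcal/mol to its reaction energy at B3LYP-D3(BJ)/def2-SVP to estimate the one at ωB97M-V/def2-TZVP, usually to within 1.5 kcal/mol (how far that span reaches from its median); the margin is on the shift between the two levels alone, not on how accurate either level is.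

Worked on this step, -11.4 kcal/mol plus 1.7 kcal/mol makes -9.7 kcal/mol: the value at ωB97M-V/def2-TZVP, to the tenth.

How often such an estimate holds was counted on some computed cases of the class; for further cases it may hold less often.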